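Question: what changes, bond by bond, between the two sides of this step, and what margin belongs on a further step of its class?

In the drawing `CC(C)(C)[C:9](=[O:6])[N-:2][N+:7]#[C:3]c1ccc(F)cc1>>CC(C)(C)[c:9]1[o:6][c:3](-c2ccc(F)cc2)[n:7][n:2]1`, a tert-butyl group sits on C9 and a para-fluorophenyl group sits on C3. As drawn, from left to right, this step is a ring closure of an N-acyl nitrile imine to a 1,3,4-oxadiazole.

The reactant, `CC(C)(C)[C:9](=[O:6])[N-:2][N+:7]#[C:3]c1ccc(F)cc1`, is an open chain that is neutral overall. C9 is a carbonyl carbon, double-bonded to O6 and single-bonded to N2. N2 carries the formal negative charge and is bonded to N7. N7 carries the formal positive charge and is triple-bonded to C3. O6 and C3 stand at the two ends of the five-atom chain O6, C9, N2, N7, C3.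

The product is `CC(C)(C)c1nnc(-c2ccc(F)cc2)o1`, with no formal charge on any atom. Its ring has five members: one oxygen, two nitrogens and two carbons.

One bond is new on the product side: C3-O6 forms and joins the two chain ends. No bond is gone. C9-O6 drops to a single bond, and N2-C9 rises to a double bond. C3-N7 is triple in the reactant and double in the product. In the ring, O6 is the atom flanked by C3 and C9. On the product side, C3 has three neighbours: O6, N7 and the fluorophenyl ring. C9 also has three: O6, N2 and the tert-butyl group.

Each reaction energy is taken between the reactant and the product, each at its lowest located minimum; the two levels differ in how the energy is computed, not in the structures: the geometries are those of B3LYP-D3(BJ)/def2-SVP; all energies are electronic energies in the gas phase. At B3LYP-D3(BJ)/def2-SVP this step's reaction energy is -33.1 kcal/mol; at B3LYP-D3(BJ)/def2-TZVP it is -32.5 kcal/mol, a shift of +0.6 kcal/mol. Among the 134 steps counted for this class, the shift has its median at +0.9 kcal/mol; +0.1 kcal/mol to +1.4 kcal/mol holds eight of ten; not among those counted, this step lies inside that span. For a further step of this class, the estimate of the reaction energy at B3LYP-D3(BJ)/def2-TZVP is the value at B3LYP-D3(BJ)/def2-SVP plus 0.9 kcal/mol, usually to within 0.8 kcal/mol (how far that span reaches from its median); the margin tells how well the one level can stand in for the other in this class, not how accurate either is; in this class the margin exceeds half of the median shift (0.8 kcal/mol against 0.9 kcal/mol): eight of ten counted steps shift the same way, by anything from +0.1 kcal/mol to +1.4 kcal/mol, so the rule gives the direction rather than the size. On this step: -33.1 kcal/mol plus 0.9 kcal/mol gives -32.2 kcal/mol, against -32.5 kcal/mol at B3LYP-D3(BJ)/def2-TZVP; the difference, 0.3 kcal/mol, is inside the margin; without the median shift the two values lie 0.6 kcal/mol apart.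

How often such an estimate holds was counted on some computed cases of the class; for further cases it may hold less often.

On the same geometries the more reliable ωB97M-V/def2-TZVP gives this step a reaction energy of -42.8 kcal/mol.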